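`Br[C:4]([CH:1]=[CH2:9])=[CH2:5].C1CC1[CH:7]=[O:2]>>Br[C:4]1=[CH:1][CH2:9][C@H:7](C2CC2)[O:2][CH2:5]1`

`C[C:4]([CH:1]=[CH2:9])=[CH2:5].C1CC1[CH:7]=[O:2]>>C[C:4]1=[CH:1][CH2:9][C@H:7](C2CC2)[O:2][CH2:5]1`

The two reactions drawn here belong to one class: read from left to right, each is a hetero-Diels-Alder reaction of a diene with a heterodienophile.

The single change between the two structures is the group on C4: a bromine atom in the bromo member, a methyl group in the methyl member. The rest of the two drawings is the same. Each diene is a butadiene whose double bonds are C9-C1 and C4-C5, linked through the single bond C1-C4. The partner in both reactions is cyclopropanecarbaldehyde, whose carbonyl group is C7-O2, with the cyclopropyl ring on C7. The new bonds C9-C7 and C5-O2 form, joining the two ends of the diene to the carbon and the oxygen of the carbonyl group. No bond breaks outright: C7-O2, C9-C1 and C4-C5 each drop to a single bond, and C1-C4 rises to a double bond. C4 is one of the two inner carbons of the diene. It is an end of neither new bond and stands directly next to C5, an end of the new bond to O2. Each product is a six-membered ring of five carbons and the oxygen O2; the cyclopropyl group stays on C7, now a stereocentre, and the varied group stays on C4, at the double bond of the ring.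

Gaps of 1.0 kcal/mol or less are left uncalled; the zero of both barriers is the separated molecules; the kind of energy and the medium stay the same throughout: electronic energy, in the gas phase; both levels use one set of geometries, optimised at B3LYP-D3(BJ)/def2-SVP.

At B3LYP-D3(BJ)/def2-SVP one finds a barrier of 24.4 kcal/mol for the bromo member and of 25.4 kcal/mol for the methyl member; the gap, 1.0 kcal/mol, is too close to call.

At ωB97M-V/def2-TZVP the calculation gives 29.3 kcal/mol for the bromo member and 30.6 kcal/mol for the methyl member; the bromo member's is the lower by 1.3 kcal/mol.

Going from B3LYP-D3(BJ)/def2-SVP to ωB97M-V/def2-TZVP, the barrier of the bromo member moves by +4.9 kcal/mol, that of the methyl member by +5.2 kcal/mol; the methyl member's barrier less the bromo member's makes a gap of +1.0 kcal/mol before the change and of +1.3 kcal/mol after, a move of 0.3 kcal/mol.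

With 509 pairs of 516 reactions of this class counted, a single barrier moves by a median of 5.1 kcal/mol, the gap of a pair by a median of 0.5 kcal/mol, signs left aside; eight of ten gaps stay within 0.9 kcal/mol; of the 357 pairs whose gap is called at B3LYP-D3(BJ)/def2-SVP, the order at ωB97M-V/def2-TZVP is the same in 331, the reverse in 1 and too close to call in 25; the count takes in this pair too.

Should a further pair of this class come up, the gap at ωB97M-V/def2-TZVP is usually found within 0.9 kcal/mol of the gap at B3LYP-D3(BJ)/def2-SVP; a barrier by itself moves by 5.1 kcal/mol in the median, at least twice as far as a gap (0.5 kcal/mol); the 0.9 kcal/mol comes from the spread of the gaps' moves and says nothing of the error of either level.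

Worked on this pair: a move of 0.3 kcal/mol, within the allowance of 0.9 kcal/mol; at B3LYP-D3(BJ)/def2-SVP the two are too close to call; at ωB97M-V/def2-TZVP the bromo member has the lower barrier.

How often such an estimate holds was counted on some computed cases of the class; for further cases it may hold less often.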